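Reading `[CH2:6]=[S+:2][O-:3].C[C:9]#[C:8]c1ccc([N+](=O)[O-])cc1>>C[C:9]1=[C:8](c2ccc([N+](=O)[O-])cc2)[CH2:6][S:2][O:3]1` from left to right, the bonds to be made are C6-C8 and O3-C9, and no pair of atoms joined on the left is parted on the right. The step drawn here, read from left to right, is a 1,3-dipolar cycloaddition of a sulfine (a thiocarbonyl oxide) to an alkyne. The sulfine `[CH2:6]=[S+:2][O-:3]` is a chain of three heavy atoms: the methylene carbon C6 stands at one end, double-bonded to S2, and S2 is singly bonded to O3 at the other end. S2 carries a formal positive charge and O3 a formal negative charge. The alkyne `C[C:9]#[C:8]c1ccc([N+](=O)[O-])cc1` has C8 and C9 joined by a triple bond. C8 carries a benzene ring with a nitro group in the para position, and C9 carries a methyl group. Of the two alkyne carbons, the aryl-bearing one takes the methylene carbon of the sulfine, and the methyl-bearing one takes its oxygen. The two molecules on the left hold the same atoms as the one molecule on the right. The product `C[C:9]1=[C:8](c2ccc([N+](=O)[O-])cc2)[CH2:6][S:2][O:3]1` is neutral and has a five-membered ring of three carbons, one sulfur and one oxygen. On this side C6-S2 drops to a single bond, and C8-C9, triple on the left, is drawn as a double bond inside the ring. Sulfur ends with single bonds to C6 and O3, and the formal charges on S2 and O3 are gone from the drawing. Energies, geometries and harmonic frequencies alike come from B3LYP-D3(BJ)/def2-SVP, gas phase; both reaction energies are differences between the separate, relaxed molecules of the two sides, product side less reactant side; in this class two molecules become one. This step's reaction energy is -63.9 kcal/mol in electronic energy and -59.0 kcal/mol with zero-point energy: a correction of +4.9 kcal/mol. Every vibration keeps some energy even at absolute zero, its zero-point energy; two molecules end as one, so free motion has turned into further vibrations, and the product side holds more zero-point energy. For the 22,029 computed steps of whatever class in which two molecules become one, the largest with 28 non-hydrogen atoms, the correction has a median of +4.5 kcal/mol, and four in five lie between +3.4 kcal/mol and +5.6 kcal/mol; for a similar step of a class not counted here: add 4.5 kcal/mol to its electronic reaction energy; margin 1.1 kcal/mol. That count is mostly of cycloadditions, though, and a whole class of any kind can lie outside its margin. Within the class, over 679 counted steps, the correction has its median at +4.3 kcal/mol; +3.8 kcal/mol to +4.8 kcal/mol holds four of five; this step lies over that range. To estimate the reaction energy with zero-point energy of a further step of this class, add 4.3 kcal/mol to its electronic reaction energy and allow 0.5 kcal/mol, as far as that range reaches from the median; such a margin covers the correction alone and says nothing of how accurate either reaction energy is. On this step the coarser rule gives -59.4 kcal/mol against -59.0 kcal/mol computed: 0.4 kcal/mol apart, inside the coarser rule's margin of 1.1 kcal/mol. The class's rule yields -63.9 kcal/mol plus 4.3 kcal/mol, that is -59.6 kcal/mol, and leaves 0.6 kcal/mol to the computed -59.0 kcal/mol: outside the class's margin of 0.5 kcal/mol; here the coarser rule comes nearer. The def2-SVP basis is too small for the bonds of oxidised sulfur. This step's electronic reaction energy is better taken from ωB97M-V/def2-TZVP, which on the same geometries gives -51.3 kcal/mol.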